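I look at the drawing before anything else: `FC(F)(F)/[CH:5]=[CH:3]/[CH:7]=[CH2:6].C[C:8](C=O)=[CH2:9]>>C[C@@:8]1(C=O)[CH2:6][CH:7]=[CH:3][C@H:5](C(F)(F)F)[CH2:9]1`. That is the trifluoromethyl member. The diene is `FC(F)(F)/[CH:5]=[CH:3]/[CH:7]=[CH2:6]` and the dienophile is `C[C:8](C=O)=[CH2:9]`. C5 and C6 are the two ends of the diene. C5 carries the trifluoromethyl group. C6 is a methylene end. On the dienophile, C8 carries a methyl group and a formyl group, and C9 is a methylene end. Two bonds form: C6-C8 and C5-C9. C7-C3 rises to a double bond. C6-C7 drops to a single bond, and so do C3-C5 and C8-C9. The product holds a ring of six atoms.

The other member is `CO/[CH:5]=[CH:3]/[CH:7]=[CH2:6].C[C:8](C=O)=[CH2:9]>>CO[C@H:5]1[CH:3]=[CH:7][CH2:6][C@@:8](C)(C=O)[CH2:9]1`. I see a methoxy group on C5 where the trifluoromethyl group stood. Everything else stays. I commit to that reading: the varied group sits directly on an atom that gains a bond.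

What would this change do? The forecaster reasoned that the methoxy group would feed lone-pair density into the diene. It reasoned that this would lift the diene's highest filled orbital and match it to the alkene bearing the aldehyde. The forecaster expected the trifluoromethyl group to pull density out of the diene. It thought that both reactants would then be poorly matched. It expected the methoxy member to have the lower barrier. It guessed the size of the gap as well.

Unless something else is named, an energy here is an electronic energy at ωB97M-V/def2-TZVP on geometries from B3LYP-D3(BJ)/def2-SVP in the gas phase and a barrier is counted from the separated molecules. The blind forecast that the methoxy member would have the lower barrier does not hold: the barrier in electronic energy above the separated molecules at ωB97M-V/def2-TZVP//B3LYP-D3(BJ)/def2-SVP in the gas phase for the methoxy member, 21.5 kcal/mol, is higher than that for the trifluoromethyl member, 20.1 kcal/mol. As for the spacing, the blind forecast of 8.0 kcal/mol for the gap by which the methoxy member would lie below the other, both barriers taken in electronic energy above the separated molecules at ωB97M-V/def2-TZVP//B3LYP-D3(BJ)/def2-SVP in the gas phase, came out 9.4 kcal/mol too large.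

Going from the methoxy group to the trifluoromethyl group on C5, the barrier in electronic energy above the separated molecules at ωB97M-V/def2-TZVP//B3LYP-D3(BJ)/def2-SVP in the gas phase of the trifluoromethyl member lies 1.4 kcal/mol below that of the methoxy member. Beside that I set a second pair of barriers: the barrier in electronic energy above the separated molecules at B3LYP-D3(BJ)/def2-SVP in the gas phase for the trifluoromethyl member, 12.4 kcal/mol, is lower than that for the methoxy member, 15.1 kcal/mol.

Now I go to the saddle points. By bond order is meant the Wiberg bond order in the IAO basis, by charge the IAO charge, at B3LYP-D3(BJ)/def2-SVP. The change sits on C5, and C5-C9 is the new bond at that carbon. I take it now. The two members are about the same in the C5-C9 distance and the charge on C8, all at the transition state.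

The other new bond is C6-C8, at the opposite end of the diene. For this bond, C6-C8 at the transition state of the methoxy member, 2.36 Å, is shorter than that bond at the transition state of the trifluoromethyl member, 2.55 Å. Each member has its own balance of the two bonds. C5-C9 is further along than C6-C8 at the transition state of the trifluoromethyl member. At the transition state of the methoxy member, C6-C8 is less advanced than C5-C9. I place both saddle points on the path: the transition state is early in both members.

Now C5, the carbon that holds the varied group. The charge on C5 at the transition state of the trifluoromethyl member, -0.16 e, is more negative than that at the transition state of the methoxy member, 0.10 e. At C9, the other end of that bond, the charge on C9 at the transition state of the methoxy member, -0.27 e, is more negative than that at the transition state of the trifluoromethyl member, -0.24 e.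

Where does each step end? The reaction energy in electronic energy between the separate, relaxed molecules of the two sides at ωB97M-V/def2-TZVP//B3LYP-D3(BJ)/def2-SVP in the gas phase for the methoxy member, -39.0 kcal/mol, is higher than that for the trifluoromethyl member, -44.3 kcal/mol.

How does the barrier go with the C6-C8 distance at the transition state?

In this pair the lower barrier in electronic energy above the separated molecules at ωB97M-V/def2-TZVP//B3LYP-D3(BJ)/def2-SVP in the gas phase goes with the longer C6-C8 distance at the transition state.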